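`C/[CH:3]=[CH:8]/[CH2:4][CH2:7]/[CH:1]=[CH:6]/C(N)=O>>C[C@@H:3]([CH:8]=[CH2:4])[C@@H:6](C(N)=O)[CH:1]=[CH2:7]`
`C/[CH:3]=[CH:8]/[CH2:4][CH2:7]/[CH:1]=[CH:6]/c1ccoc1>>C[C@@H:3]([CH:8]=[CH2:4])[C@@H:6](c1ccoc1)[CH:1]=[CH2:7]`

Each of the two reactions drawn here, read from left to right, is a Cope rearrangement.

The single change between the two structures is the group on C6: a carbamoyl group in the carbamoyl member, a 3-furyl group in the 3-furyl member. The carbamoyl group is a carbonyl carbon bearing an amino group, joined to C6 through that carbon. The 3-furyl group is a five-membered ring of four carbons and one oxygen, joined to C6 through a ring carbon. The rest of the reactant is common to the two members. Each reactant is an open chain in which the double bonds C3-C8 and C1-C6 are separated by the methylene carbons C4 and C7, with a methyl group on C3. In both members C3-C6 forms and C4-C7 breaks. In the same step C8-C4 rises to a double bond, C7-C1 rises to a double bond, C3-C8 drops to a single bond and C1-C6 drops to a single bond. C6 gains a bond, and the changed group sits directly on that atom. In each product C3 carries the methyl group and the vinyl unit C8-C4, and C6 carries the group of its member and the vinyl unit C1-C7. Both atoms are stereocentres as drawn.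

Gaps of 1.0 kcal/mol or less are left uncalled; the two barriers have the same kind of zero: the reactant at its lowest located minimum; one set of geometries, from the gas phase, serves both media; the kind of energy and the level stay the same throughout: electronic energy, at B3LYP-D3(BJ)/def2-SVP. The carbamoyl member comes to a barrier of 32.1 kcal/mol in the gas phase, the 3-furyl member to one of 34.4 kcal/mol; the gap is 2.3 kcal/mol, and the lower barrier is the carbamoyl member's. In a conductor-like polarizable continuum model of toluene one finds a barrier of 32.3 kcal/mol for the carbamoyl member and of 34.7 kcal/mol for the 3-furyl member: the carbamoyl member has the lower barrier, by 2.4 kcal/mol. Between the gas phase and the conductor-like model of toluene the two barriers move by +0.2 kcal/mol (the carbamoyl member) and +0.3 kcal/mol (the 3-furyl member); the gap between the two, counted as the 3-furyl member's barrier less the carbamoyl member's, changes from +2.3 kcal/mol to +2.4 kcal/mol, by 0.1 kcal/mol. Taking the counted pairs of the class together, 249 pairs of 192 reactions, barriers move by 0.1 kcal/mol in the median, gaps by 0.1 kcal/mol, each taken without its sign; in eight of ten pairs the gap moves by 0.3 kcal/mol at most; where the gap is called in the gas phase, in 150 pairs, the order holds in the conductor-like model of toluene in 146, turns in none and is too close to call in 4; this pair is among those counted. Should a further pair of this class come up, the gap in the conductor-like model of toluene is estimated as the gap in the gas phase, plus or minus 0.3 kcal/mol in eight cases of ten; a single barrier moves no further here than a gap: 0.1 kcal/mol in the median against 0.1 kcal/mol; what is counted is what the change of medium does to a pair's gap, not the error of the continuum model. This pair's gap moves by 0.1 kcal/mol, within the allowance of 0.3 kcal/mol; and the order stands: the lower barrier is the carbamoyl member's in the gas phase and in the conductor-like model of toluene.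

How often such an estimate holds was counted on some computed cases of the class; for further cases it may hold less often.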